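`O=C(C(F)(F)F)[C@@H:6]1[CH2:2][C@@H:7]2[CH:10]=[CH:5][C@H:11]1[CH:1]=[CH:3]2>>O=C(C(F)(F)F)[CH:6]=[CH2:2].[cH:7]1[cH:10][cH:5][cH:11][cH:1][cH:3]1`

`C[C@@H:6]1[CH2:2][C@@H:7]2[CH:10]=[CH:5][C@H:11]1[CH:1]=[CH:3]2>>C[CH:6]=[CH2:2].[cH:7]1[cH:10][cH:5][cH:11][cH:1][cH:3]1`

The pair shown is made of two reactions of a single class: from left to right as drawn, a retro-Diels-Alder loss of an alkene from a bicyclooctadiene to an arene each time.

Common to the trifluoroacetyl member and the methyl member are the bicyclooctadiene frame on the left-hand side and benzene on the right-hand side. Each left-hand side is a single molecule, with C7 and C11 as bridgeheads joined by three bridges: one through C2 and C6, one through C10 and C5, one through C1 and C3. Each right-hand side is two molecules, benzene and an alkene. In both members, C7-C2 breaks and C11-C6 breaks, while C6-C2 rises to a double bond, the one double bond of the alkene. The six carbons C7, C10, C5, C11, C1 and C3 make up the benzene ring: C7-C10, C7-C3, C5-C11 and C11-C1 gain double-bond character, and C10-C5 and C1-C3, drawn double on the left, stand as ring bonds of benzene on the right.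

The one group changed is the one on C6, trifluoroacetyl in the trifluoroacetyl member and methyl in the methyl member. On the left-hand side it sits directly on C6, an atom whose bonds change. On the right-hand side it sits on the same atom, now an alkene carbon, with C2 as the methylene end; in the methyl member that alkene is propene.

Structures are not part of the comparison: reactants and products are those of B3LYP-D3(BJ)/def2-SVP, and so are the harmonic frequencies; both reaction energies are defined alike: the difference between the separate, relaxed molecules of the two sides, with the left-hand side subtracted; the level B3LYP-D3(BJ)/def2-SVP and the gas phase are common to the four reaction energies; lower means more negative or less positive, and a lower member is named only where the two differ by more than 1.0 kcal/mol; free energy is meant at 298.15 K, with each molecule as an ideal gas at 1 atm; where one molecule becomes two, vibration is traded for the free motion of a further molecule, and the entropy so gained puts the reaction energy in free energy below the electronic one.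

In electronic energy, -5.1 kcal/mol is computed as the reaction energy of the trifluoroacetyl member, -6.5 kcal/mol as that of the methyl member: a difference of 1.4 kcal/mol, and the methyl member lies lower.

The trifluoroacetyl member's reaction energy in free energy amounts to -21.3 kcal/mol, the methyl member's to -22.4 kcal/mol; the difference comes to 1.1 kcal/mol, and the lower value belongs to the methyl member.

On paper, the methyl member's reaction forwards and the trifluoroacetyl member's backwards add up to an exchange, whose energy is the methyl member's reaction energy less the trifluoroacetyl member's.

On going from electronic energy to free energy the reaction energy of the trifluoroacetyl member shifts by -16.2 kcal/mol, the one of the methyl member by -15.9 kcal/mol; the difference between the two changes by 0.3 kcal/mol, from -1.4 kcal/mol to -1.1 kcal/mol.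

The count for this class covers 62 pairs built from 62 reactions: one reaction energy shifts by 16.3 kcal/mol and a pair's difference by 0.2 kcal/mol (median sizes); in eight pairs out of ten the difference changes by 0.6 kcal/mol at most; for the 26 pairs that can be ranked in electronic energy, the ranking in free energy is the same in 24, reversed in none and too close to call in 2; that count includes this pair.

For one more pair from the class, estimate the difference in free energy by the one in electronic energy; eight times out of ten the two lie within 0.6 kcal/mol; in 24 of the 26 ranked pairs the lower member stays the same; the 0.2 kcal/mol of a difference compares with 16.3 kcal/mol for a reaction energy on its own: at least double; the 0.6 kcal/mol reflects how the differences scatter, not how accurate the harmonic treatment is.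

This pair: a change of 0.3 kcal/mol in the difference, within the 0.6 kcal/mol that covers eight pairs in ten; the methyl member stays the lower member, in electronic energy and in free energy.

How often such an estimate holds was counted on some computed cases of the class; for further cases it may hold less often.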